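`CC(=O)OCc1cccc(-[c:4]2[n:2][s:7][c:5](=O)[o:9]2)c1`

The structures as drawn put a substituted benzene ring on C4 and a carbonyl oxygen on C5: `CC(=O)OCc1cccc(-[c:4]2[n:2][s:7][c:5](=O)[o:9]2)c1>>CC(=O)OCc1cccc([C:4]#[N+:2][S-:7])c1.O=[C:5]=[O:9]`.

The step drawn here, read from left to right, is a loss of carbon dioxide from a 1,3,4-oxathiazol-2-one to a nitrile sulfide.

On the left stands one molecule, built around a five-membered ring that runs C4, N2, S7, C5, O9 and closes back on C4. That ring holds two carbons and three heteroatoms: nitrogen, sulfur and oxygen. Inside the ring, C4 is bonded to N2 and O9, and outside it to the benzene ring. Inside the ring, C5 is bonded to S7 and O9, and outside it to an unlabelled carbonyl oxygen. The benzene ring has a second substituent, meta to C4: an acetoxymethyl group, in which a methylene carbon is joined through an oxygen to an acetyl group. This molecule carries no formal charges.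

On the right stand two molecules. One is the nitrile sulfide, with the substituted benzene ring on C4 and a chain of three atoms, C4, N2 and S7. The other is carbon dioxide, made up of C5, O9 and the carbonyl oxygen of the ring, with C5 doubly bonded to both oxygens.

Two bonds break, C4-O9 and S7-C5, and they divide the ring into a fragment of C4, N2 and S7 and a fragment of C5 and O9. The drawing has no bond between atoms that were unconnected on the left. C5-O9 rises to a double bond. C4-N2 is drawn as a triple bond in the nitrile sulfide, with a formal positive charge on N2 and a formal negative charge on the terminal S7.

All energies are electronic energies in the gas phase; reaction energies are differences between the separate, relaxed molecules of the two sides; both levels are run on one set of geometries, from B3LYP-D3(BJ)/def2-SVP.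

At M06-2X/def2-TZVP this step's reaction energy is 17.3 kcal/mol; at ωB97M-V/def2-TZVP it is 21.9 kcal/mol; that is a shift of +4.6 kcal/mol.

In this class, with 261 steps counted, shifts run from +4.4 kcal/mol to +5.0 kcal/mol in eight cases of ten, with a median of +4.7 kcal/mol; this step is among those counted and lies inside that span.

Given a further step of the class, the class's rule gives its reaction energy at ωB97M-V/def2-TZVP as the one at M06-2X/def2-TZVP plus 4.7 kcal/mol, with a margin of 0.3 kcal/mol (how far the span above reaches from its median); the margin is on the shift between the two levels alone, not on how accurate either level is.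

This step by the rule: 17.3 kcal/mol plus 4.7 kcal/mol comes to 22.0 kcal/mol, against 21.9 kcal/mol at ωB97M-V/def2-TZVP, a gap of 0.1 kcal/mol, inside the margin.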